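`N[O:3][CH2:1][O:9][CH3:7]`

Notes on one step, for later use. The central carbon C1 is a methylene flanked by two oxygens: O3, which carries an amino group, and O9, which carries the methyl carbon C7. The step as drawn: `N[O:3][CH2:1][O:9][CH3:7]>>[O:9]=[CH2:1].N[O:3][CH3:7]`. By its class are meant the steps of two public data sets, computed anew, that share its pattern of bonds formed, broken and changed in order between the same elements.

The reactant `N[O:3][CH2:1][O:9][CH3:7]` is a single open chain of five heavy atoms, in the order nitrogen, O3, C1, O9, C7. It is neutral, and every bond in it is drawn single. The nitrogen bears two hydrogens, and its one bond to a heavy atom goes to O3. C1 bears two hydrogens and C7 bears three. O3 sits between the nitrogen and C1, and O9 sits between C1 and C7, so each oxygen has two single bonds. The four atoms to watch are C1, C7, O3 and O9. The nitrogen and all the hydrogens stay out of the bond changes.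

One molecule goes in and two come out. The methyl group changes oxygen: C7-O9 breaks and C7-O3 forms. In the same step C1-O3 breaks and C1-O9 rises to a double bond. At the saddle point the reacting atoms form a ring of four atoms: C1, O3, C7 and O9. What is new on the product side is the carbonyl of formaldehyde, `[CH2:1]=[O:9]`, where C1 keeps its two hydrogens and is double-bonded to O9. The other new bond is in methoxyamine, `[CH3:7][O:3]N`, where O3 now bears the methyl group along with the amino group.

Electronic energies in the gas phase, barriers from the minimum at the reactant end of the path; both levels on geometries from B3LYP-D3(BJ)/def2-SVP. The barrier of this step: 75.8 kcal/mol at B3LYP/def2-SVP; 75.3 kcal/mol at B3LYP-D3(BJ)/def2-SVP; the move, -0.5 kcal/mol. The 112 steps of its class computed alike show -0.7 kcal/mol in the median for that change, eight of ten between -1.5 kcal/mol and -0.1 kcal/mol: this step lies inside that span. In eight of ten or more of these steps the class's median, added to the barrier at B3LYP/def2-SVP, gave the barrier at B3LYP-D3(BJ)/def2-SVP to within 0.8 kcal/mol: on a next step of the class computed alike allow for that much. For this step the sum is 75.1 kcal/mol and the barrier at B3LYP-D3(BJ)/def2-SVP 75.3 kcal/mol: 0.2 kcal/mol apart, within the allowance; without the median added the miss is 0.5 kcal/mol; this step is one of the 112 steps counted.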